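`COc1ccc([C:1]2=[CH:7][C@H:3](C)[O:5]2)cc1>>COc1ccc([C:1](/[CH:7]=[CH:3]/C)=[O:5])cc1`

`CN(C)C(=O)[C:1]1=[CH:7][C@@H:3](C)[O:5]1>>CN(C)C(=O)[C:1](/[CH:7]=[CH:3]/C)=[O:5]`

The two reactions shown share their class: either one, taken from left to right as drawn, is a four-electron ring opening of a 2H-oxete.

One swap separates the two structures: the 4-methoxyphenyl member carries a 4-methoxyphenyl group where the dimethylcarbamoyl member carries a dimethylcarbamoyl group. Left-hand side, both members: a four-membered ring of three carbons and one oxygen, with one carbon-carbon double bond in it. Right-hand side, both members: an open chain with a carbonyl group and a carbon-carbon double bond. Atom by atom, the change is the same for both. O5-C3 breaks, and that opens the ring. O5-C1 rises to a double bond, which makes C1 and O5 the carbonyl group of the right-hand side. C7-C3 rises to a double bond. C1-C7 drops to a single bond. Now the swapped group: on both sides it sits directly on C1, so it stands on an atom whose bonds change. On the left, C1 is the ring carbon bonded to O5 and C7, and C3 lies across the ring from it. On the right, C1 is the carbonyl carbon, and C7 stands between it and C3. The dimethylcarbamoyl group brings a carbonyl of its own, so the right-hand side of that member has two carbonyl carbons bonded to each other.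

Reactants and products keep their gas-phase structures, and the solvent model is applied to these in a single-point calculation; right-hand side less left-hand side, taken between the reactant and the product, each at its lowest located minimum: that is either member's reaction energy; neither the kind of energy nor the level changes: each number is an electronic reaction energy at B3LYP-D3(BJ)/def2-SVP; a difference of 1.0 kcal/mol or less is too close to call; above that, the lower reaction energy is the more negative or less positive one.

In the gas phase the 4-methoxyphenyl member shows a reaction energy of -27.3 kcal/mol, the dimethylcarbamoyl member one of -27.5 kcal/mol; with a difference of 0.2 kcal/mol no lower member is named.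

Taken in a conductor-like polarizable continuum model of acetonitrile, the reaction energy is -29.0 kcal/mol in the 4-methoxyphenyl member's case and -27.7 kcal/mol in the dimethylcarbamoyl member's; the 4-methoxyphenyl member's reaction energy is the lower of the two, by 1.3 kcal/mol.

Subtracting the 4-methoxyphenyl member's reaction energy from the dimethylcarbamoyl member's gives the energy of a formal exchange: the dimethylcarbamoyl member's reaction forwards, the 4-methoxyphenyl member's backwards.

The shifts from the gas phase to the conductor-like model of acetonitrile are -1.7 kcal/mol (the 4-methoxyphenyl member) and -0.2 kcal/mol (the dimethylcarbamoyl member); the difference was -0.2 kcal/mol and becomes +1.3 kcal/mol: a change of 1.5 kcal/mol.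

In this class, where 368 pairs of 264 reactions are counted, this change of medium shifts a reaction energy by 1.0 kcal/mol and the difference within a pair by 0.6 kcal/mol, median sizes; in eight pairs out of ten the difference changes by at most 1.1 kcal/mol; 303 pairs can be ranked in the gas phase, and in the conductor-like model of acetonitrile the ranking is unchanged in 289, reversed in none and lost, as too close, in 14; this pair was itself counted.

If a further pair from the class is to be judged, no correction is applied: the difference in the gas phase is taken over in the conductor-like model of acetonitrile, and eight times out of ten that misses by 1.1 kcal/mol or less; the ranking is kept in 289 of 303 ranked pairs; one reaction energy alone shifts by 1.0 kcal/mol in the median, more than the 0.6 kcal/mol of a difference but short of double; the counts compare one setting with the other and give no verdict on the continuum model.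

Carried over unchanged, this pair's difference would be off by 1.5 kcal/mol, outside the 1.1 kcal/mol allowed; the call is too close in the gas phase; in the conductor-like model of acetonitrile the lower reaction energy belongs to the 4-methoxyphenyl member.

How often such an estimate holds was counted on some computed cases of the class; for further cases it may hold less often.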